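How close can somebody come to the barrier and the bond lengths of this step with only the drawing to go on?

Let us take it slowly. The forecaster could see the structures, the two bonds that change and the setting of the calculation, and could see no number from it. Here is the reaction as drawn: `FC(c1cc([C@@H](C)N(C)C(=O)N2CC[C@@H](C[C@@H]2c2ccc(F)cc2C)[N:4](CCC[CH2:7][Br:3])CCNC(C)=O)cc(c1)C(F)(F)F)(F)F>>Fc1cc(c(cc1)[C@@H]1N(CC[C@@H](C1)[N+:4]1(CCNC(C)=O)CCC[CH2:7]1)C(=O)N([C@@H](c1cc(cc(C(F)(F)F)c1)C(F)(F)F)C)C)C.[Br-:3]`. In kind, the step is a ring closure in which an amine drives out bromide from its own chain. Read the left side with me. N4 is a tertiary amine nitrogen that carries an ethyl arm with an acetamide group, a piperidine ring and a chain of four carbons. That chain ends in C7, and C7 bears Br3. On the right side N4-C7 forms and C7-Br3 breaks. The product side shows a five-membered ring around a positive nitrogen, next to a bromide ion.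

Now follow the forecaster's thinking. The forecaster reasoned that a neutral molecule gives a cation and an anion here, and that this separation of charge should be costly in the gas phase. The forecaster expected the five-membered closure to be geometrically comfortable and bromide to leave readily. The forecaster expected the amide hydrogen on the ethyl arm to reach the departing bromide and to steady the growing negative charge. It reasoned that these aids should temper the cost of separating the charges. The forecaster argued that this cost should demand a strongly stretched C7-Br3 bond at the saddle point. It expected the forming N4-C7 bond to be fairly advanced there, and it thought the ring tether and the groups on N4 should keep that bond somewhat long.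

With that reasoning laid out, we can turn to the calculation itself.

A neural network potential named OrbMol v2 supplied both energies and geometries. The zero is the minimum at the start of the path, with gas-phase free energy (298 K, 1 atm, Grimme's treatment of low modes).

How high is the barrier, then? The step costs a 27.0 kcal/mol barrier. The blind guess of 23.0 kcal/mol for the barrier proved 4.0 kcal/mol too low. And the overall energy balance? It comes to a -0.3 kcal/mol reaction energy, between the two end minima, the products lying together as an ion pair. The path was traced from a single initial conformer.

Next we look at the transition state, one bond at a time. Bond orders are Wiberg values, taken from GFN2-xTB. The two changing bonds show a bond order of 0.34 for N4-C7 at the transition state and a bond order of 0.54 for C7-Br3.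

Take the new bond now. The finished ring has an N4-C7 distance of 1.54 Å at the product end. Set beside it, the saddle point has N4-C7 measuring 2.01 Å in the transition state. The guess of 2.10 Å for N4-C7 lay 0.09 Å too long.

Turning to the carbon-bromine bond, the drawn chain has a C7-Br3 length of 1.95 Å at the path's start. Against that stands a C7-Br3 distance of 2.52 Å at the transition state. The guess of 2.60 Å for C7-Br3 proved 0.08 Å too long. The potential stands in for ωB97M-V in def2-TZVPD.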